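`C[C:5](C)([NH2:7])[CH2:9][CH:8]=O`

Student: If a paper quotes a barrier for this fragmentation, how far does that number depend on the level it was obtained at?

Tutor: Start with the ring in which the bonds change. At the saddle point the reacting atoms C5, N7, C8 and C9 form a ring of four atoms. You can read the reason off the reactant `C[C:5](C)([NH2:7])[CH2:9][CH:8]=O`. The amino nitrogen N7 stands on C5, C5 is joined to the methylene carbon C9, and C9 carries the aldehyde carbon C8. For the products `[CH2:9]=[C:5](C)C` and `[NH2:7][CH:8]=O` to appear, N7-C8 forms, C9-C8 breaks and C5-N7 breaks, while C5-C9 rises to a double bond. Two bonds break and one forms in the same step, and the amino group changes places from C5 to C8.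

What does such a reshuffling cost, and what does the number look like at each level? A convention comes before any energy: unless something else is named, an energy here is an electronic energy at B3LYP-D3(BJ)/def2-SVP in the gas phase, and a barrier is counted from the minimum at the reactant end of the path. The saddle point and the minima on both sides were optimised there, and every other level is a single point on those structures.

For the climb to the saddle point the calculation finds a barrier in electronic energy above the minimum at the reactant end of the path at B3LYP-D3(BJ)/def2-SVP in the gas phase that comes to 53.5 kcal/mol. Between the ends of the path there is a reaction energy in electronic energy between the minima at the two ends of the path at B3LYP-D3(BJ)/def2-SVP in the gas phase that comes to -0.6 kcal/mol.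

Now the second level. It yields a barrier in electronic energy above the minimum at the reactant end of the path at M06-2X/def2-TZVP//B3LYP-D3(BJ)/def2-SVP in the gas phase that comes to 58.4 kcal/mol. As for the shift, going from B3LYP-D3(BJ)/def2-SVP to M06-2X/def2-TZVP//B3LYP-D3(BJ)/def2-SVP, in electronic energy in the gas phase, raises the barrier, counted from the minimum at the reactant end of the path, by 4.9 kcal/mol. The two ends of the path are separated by a reaction energy in electronic energy between the minima at the two ends of the path at M06-2X/def2-TZVP//B3LYP-D3(BJ)/def2-SVP in the gas phase that comes to 1.2 kcal/mol.

Then the third level. Here the computed value is a barrier in electronic energy above the minimum at the reactant end of the path at ωB97M-V/def2-TZVP//B3LYP-D3(BJ)/def2-SVP in the gas phase that comes to 58.0 kcal/mol. For the ends of the path we have a reaction energy in electronic energy between the minima at the two ends of the path at ωB97M-V/def2-TZVP//B3LYP-D3(BJ)/def2-SVP in the gas phase that comes to 1.9 kcal/mol. Set against the geometry's own level, going from B3LYP-D3(BJ)/def2-SVP to ωB97M-V/def2-TZVP//B3LYP-D3(BJ)/def2-SVP, in electronic energy in the gas phase, raises the barrier, counted from the minimum at the reactant end of the path, by 4.5 kcal/mol.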